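Take the drawing first: `O=c1o[cH:1][c:7](C(F)(F)F)[cH:4][cH:2]1.C1CC1[C:9]#[CH:5]>>O=C1O[C@@H:1]2[C:7](C(F)(F)F)=[CH:4][C@H:2]1[CH:5]=[C:9]2C1CC1`. What sits on or next to the reacting atoms? In the ring of `O=c1[cH:2][cH:4][c:7](C(F)(F)F)[cH:1]o1` you find C1 bonded to the ring oxygen and to C7, and C2 bonded to the carbonyl carbon and to C4. The alkyne `[CH:5]#[C:9]C1CC1` brings C5, which carries a hydrogen, and C9, which carries the cyclopropyl group. Two bonds must form, C2-C5 and C1-C9.

Where is the one change? It sits on C7, next to C1, and C7 forms no new bond itself. The trifluoromethyl group stands there in the first member. The methyl member starts from `C[c:7]1[cH:4][cH:2]c(=O)o[cH:1]1`, with a methyl group on C7.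

What would that group do to the barrier? The forecaster reasoned that the ester group built into the ring would make the diene electron-poor, and that the alkyne would be a plain partner. The forecaster thought the pairing would lean toward inverse demand. The forecaster expected the trifluoromethyl group to lower the diene's empty orbital further, and it expected the methyl group to raise the frontier orbital slightly. The forecaster judged that interference at the forming bonds should be minor for both members. The forecaster concluded that electronic bias should give the trifluoromethyl member the lower barrier. The forecaster argued that an internal position would moderate the effect, and that the gap should be real but modest.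

Energies are given in electronic energy at ωB97M-V/def2-TZVP//B3LYP-D3(BJ)/def2-SVP in the gas phase, unless something else is named, and a barrier is counted from the separated molecules. On the direction: the blind forecast that the trifluoromethyl member would have the lower barrier holds: the barrier in electronic energy above the separated molecules at ωB97M-V/def2-TZVP//B3LYP-D3(BJ)/def2-SVP in the gas phase for the trifluoromethyl member, 22.2 kcal/mol, is lower than that for the methyl member, 23.4 kcal/mol. The blind forecast of 2.5 kcal/mol for the gap by which the trifluoromethyl member would lie below the other, both barriers taken in electronic energy above the separated molecules at ωB97M-V/def2-TZVP//B3LYP-D3(BJ)/def2-SVP in the gas phase, came out 1.3 kcal/mol too large, which counts as a hit. How far apart do the two members stand? The barrier in electronic energy above the separated molecules at ωB97M-V/def2-TZVP//B3LYP-D3(BJ)/def2-SVP in the gas phase of the methyl member lies 1.2 kcal/mol above that of the trifluoromethyl member.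

Now look at each transition state. The group on C7 stands beside C1. Then ask about C1-C9, and about C2-C5 at the other end of the diene. Measure both in the optimised structures: C2-C5 at the transition state of the trifluoromethyl member, 2.23 Å, and C1-C9, 2.21 Å, are about the same. How far along are the two bonds? Bond orders are Wiberg bond orders in the IAO basis, at B3LYP-D3(BJ)/def2-SVP. At the transition state of the trifluoromethyl member, C2-C5 and C1-C9 are about equally far along.

Turn to the methyl member: C2-C5 at the transition state of the methyl member, 2.21 Å, and C1-C9, 2.22 Å, are about the same, and C2-C5 and C1-C9 are about equally far along at the transition state of the methyl member. Where on the path do these saddle points stand? The transition state is early in both members. Set the two side by side, and the two members are about the same in the C2-C5 distance, the C1-C9 distance, the mean share of their change in bond order that the two forming bonds have made and the synchronicity, all at the transition state.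

Where does the step end? The reaction energy in electronic energy between the separate, relaxed molecules of the two sides at ωB97M-V/def2-TZVP//B3LYP-D3(BJ)/def2-SVP in the gas phase for the trifluoromethyl member, -40.6 kcal/mol, and that for the methyl member, -41.0 kcal/mol, are about the same.

One last question for you: how does the pair look with the method that gave the geometries? The barrier in electronic energy above the separated molecules at B3LYP-D3(BJ)/def2-SVP in the gas phase for the trifluoromethyl member, 17.6 kcal/mol, is lower than that for the methyl member, 19.7 kcal/mol.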